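`C1COC(/[C:1](=[O+:5]/[O-:2])[CH:6]2OCCO2)O1`

C1 bears two five-membered cyclic acetal groups, each joined through the ring carbon between its two oxygens, in the step `C1COC(/[C:1](=[O+:5]/[O-:2])[CH:6]2OCCO2)O1>>C1COC([C:1]([O:5][OH:2])=[C:6]2OCCO2)O1`. As drawn, from left to right, this step is a 1,4-shift of a hydrogen from the syn alkyl group of a carbonyl oxide to its end oxygen. The reactant is a carbonyl oxide: C1 is double-bonded to O5, which carries a formal positive charge, and O5 is bonded to the end oxygen O2, which carries a formal negative charge. C6, the ring carbon of the syn group, bears the hydrogen H6 and two ring oxygens besides its bond to C1. The C6-H6 bond breaks and the new bond O2-H6 forms, so H6 passes from carbon to oxygen. C1-C6 rises to a double bond, and C1-O5 drops to a single bond. The product is a neutral molecule with no formal charges. In it, O5 and O2 make up a hydroperoxy group on C1, with the former H6 on O2. C6 keeps its two ring oxygens and is now a carbon of the new alkene, which makes the product a ketene acetal. Each barrier stands above the reactant at its lowest located minimum; the level is B3LYP-D3(BJ)/def2-SVP throughout, and the kind of energy is electronic; the structures are the gas-phase ones throughout, and a solvent model is laid on them in single-point calculations. For this step a barrier of 22.7 kcal/mol in the gas phase stands beside one of 23.2 kcal/mol in a conductor-like polarizable continuum model of toluene; the shift with the change of medium is +0.5 kcal/mol. Taking the 62 counted steps of the class together, the same change of medium shifts the barrier by +1.0 kcal/mol in the median, and by +0.5 kcal/mol to +1.6 kcal/mol in eight of ten; this step, itself counted, lies at the lower edge of that span. For a further step that belongs to this class, add 1.0 kcal/mol to the value in the gas phase, and the result estimates that step's barrier in the conductor-like model of toluene, plus or minus 0.6 kcal/mol, the farthest that the span runs from its median; what the margin covers is the shift's spread among the counted steps, not a model's error; at 0.6 kcal/mol the margin is over half of the median's 1.0 kcal/mol: the rule says which way the barrier shifts rather than how far. Worked through for this step, 22.7 kcal/mol plus 1.0 kcal/mol equals 23.7 kcal/mol; in the conductor-like model of toluene the calculation finds 23.2 kcal/mol; the two lie 0.5 kcal/mol apart, inside the margin; the barrier in the gas phase, left as it is, lies just as far from the value computed in the conductor-like model of toluene, 0.5 kcal/mol.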